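In `[BH3-:7][NH3+:6].C[C:4](C)=[N:1]c1ccccc1Cl>>[BH2:7][NH2:6].C[CH:4](C)[NH:1]c1ccccc1Cl` the carbon C4 carries two methyl groups and is double-bonded to N1. N1 carries a benzene ring with a chlorine on the ring carbon next to the one bonded to N1. In the other molecule, B7 bears H7 and two further hydrogens, along with a formal negative charge. Its neighbour N6 bears H6 and two further hydrogens, along with a formal positive charge.

The step drawn here, read from left to right, is a transfer of two hydrogens from an amine borane to an imine.

Which bonds change? H6-N1 and H7-C4 form, while H6-N6 and B7-H7 break. C4-N1 drops to a single bond.

How high is the saddle point on the way, and what does that height mean? What follows is electronic energy at ωB97M-V/def2-TZVP on geometries from B3LYP-D3(BJ)/def2-SVP in the gas phase wherever nothing else is named, with each barrier counted from the separated molecules. On that footing the step has a barrier in electronic energy above the separated molecules at ωB97M-V/def2-TZVP//B3LYP-D3(BJ)/def2-SVP in the gas phase that comes to 14.4 kcal/mol.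

What becomes of that figure once the molecules vibrate? The step now shows a barrier in electronic energy with zero-point energy above the separated molecules at ωB97M-V/def2-TZVP//B3LYP-D3(BJ)/def2-SVP in the gas phase that comes to 13.4 kcal/mol.

Enthalpy is the next kind of energy to settle. Here the calculation arrives at a barrier in enthalpy above the separated molecules at ωB97M-V/def2-TZVP//B3LYP-D3(BJ)/def2-SVP in the gas phase that comes to 12.1 kcal/mol.

And free energy? The step has a barrier in free energy (harmonic, 1 atm) above the separated molecules at ωB97M-V/def2-TZVP//B3LYP-D3(BJ)/def2-SVP in the gas phase that comes to 25.8 kcal/mol.

How are the soft vibrations treated? The treatment of low modes after Grimme gives each vibration an entropy between that of a harmonic oscillator and that of a free rotor, closer to the rotor the softer the vibration, while zero-point energy and enthalpy stay harmonic. This treatment yields a barrier in free energy (low modes after Grimme, 1 atm) above the separated molecules at ωB97M-V/def2-TZVP//B3LYP-D3(BJ)/def2-SVP in the gas phase that comes to 26.0 kcal/mol.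

What does the standard state do? With the harmonic treatment the step has a barrier in free energy (harmonic, 1 M) above the separated molecules at ωB97M-V/def2-TZVP//B3LYP-D3(BJ)/def2-SVP in the gas phase that comes to 23.9 kcal/mol. With the low modes after Grimme it has a barrier in free energy (low modes after Grimme, 1 M) above the separated molecules at ωB97M-V/def2-TZVP//B3LYP-D3(BJ)/def2-SVP in the gas phase that comes to 24.1 kcal/mol.

From where is the barrier counted? The two partners also form a complex, and that complex offers a second zero. The same saddle point then stands at a barrier in electronic energy above the complex of the two partners at ωB97M-V/def2-TZVP//B3LYP-D3(BJ)/def2-SVP in the gas phase that comes to 25.5 kcal/mol. In free energy it stands at a barrier in free energy (harmonic, 1 atm) above the complex of the two partners at ωB97M-V/def2-TZVP//B3LYP-D3(BJ)/def2-SVP in the gas phase that comes to 26.3 kcal/mol.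

How far apart do the two zeros lie? Counted from the complex of the two partners the barrier in electronic energy at B3LYP-D3(BJ)/def2-SVP in the gas phase is 14.8 kcal/mol higher than counted from the separated molecules. One caution: in a basis of this size each partner borrows the other's basis functions once the two are close, which lowers the complex and the transition state by a few kcal/mol against the separated molecules (basis-set superposition).

Where does the step lead? The path has a reaction energy in electronic energy between the minima at the two ends of the path at B3LYP-D3(BJ)/def2-SVP in the gas phase that comes to -16.1 kcal/mol. The path has a reaction energy in electronic energy between the minima at the two ends of the path at ωB97M-V/def2-TZVP//B3LYP-D3(BJ)/def2-SVP in the gas phase that comes to -17.9 kcal/mol.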